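`C[C@@H:5]1[C:8](=O)[CH:2]=[C:1]1c1cccnc1`

C8-C5 has to break in `C[C@@H:5]1[C:8](=O)[CH:2]=[C:1]1c1cccnc1>>C/[CH:5]=[C:1](\c1cccnc1)[CH:2]=[C:8]=O`, C8-C2 and C1-C5 each rise to a double bond, and C2-C1 drops to a single bond. The step drawn here, read from left to right, is an electrocyclic ring opening of a cyclobutenone to a vinylketene.

What is the molecule on the left? It is a four-membered carbon ring that bears a ketone. Its ring atoms run C5, C8, C2, C1 and back to C5. C8 is the carbonyl carbon, and C2 and C1 share the ring's double bond.

What sits at the reacting atoms? C5 carries a methyl group and one hydrogen, and it is a stereocentre as drawn. C2 carries one hydrogen. C1 carries a pyridine ring, with one ring carbon between the point of attachment and the nitrogen.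

What is the molecule on the right? It is an open chain that runs C5, C1, C2, C8. C8 ends the chain with two double bonds, one to C2 and one to its oxygen.

How is the C1-C5 double bond drawn? Its methyl group and its pyridine ring stand on the same side, and C2 stands across from the methyl group.

Reaction energies are differences between the reactant and the product, each at its lowest located minimum; the comparison is of electronic energies in the gas phase; both levels are run on one set of geometries, from B3LYP-D3(BJ)/def2-SVP. The reaction energy of this step is -0.5 kcal/mol at M06-2X/def2-TZVP, 1.5 kcal/mol at ωB97M-V/def2-TZVP; that is a shift of +2.0 kcal/mol; the reaction energy's sign turns between the two levels. In this class, with 919 steps counted, the same change of level shifts the reaction energy by +2.5 kcal/mol in the median, by +2.0 kcal/mol to +3.1 kcal/mol in eight of ten; this step, one of those counted, lies at the lower end of that span. For a further step in this class, add 2.5 kcal/mol to its reaction energy at M06-2X/def2-TZVP to estimate the one at ωB97M-V/def2-TZVP, give or take 0.6 kcal/mol (how far the span above reaches from its median); it is the shift's spread that the margin measures: how near either level comes to the true value is another matter. Worked on this step, -0.5 kcal/mol plus 2.5 kcal/mol makes 2.0 kcal/mol; the value computed at ωB97M-V/def2-TZVP is 1.5 kcal/mol, 0.5 kcal/mol away, inside the margin.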